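Question: along its path, how does the ring compound `CCCC1=C(OC)COC(=O)C1` give up carbon dioxide, where does the transition state lie, and how high is the barrier?

Start at the reactant end of the path, where the ring stands as drawn. The reaction is `CCC[C:1]1=[C:2](OC)[CH2:9][O:4][C:6](=O)[CH2:7]1>>CCC[C:1]([C:2](OC)=[CH2:9])=[CH2:7].O=[C:6]=[O:4]`. As drawn, from left to right, this step is a retro-hetero-Diels-Alder loss of carbon dioxide from a 3,6-dihydro-2-pyranone to a diene.

The reactant is a six-membered ring that holds one ring oxygen and one carbonyl carbon. C1 carries the propyl group and is doubly bonded to C2, which carries the methoxy group. C2 is joined to the methylene carbon C9, C9 to the ring oxygen O4, O4 to the carbonyl carbon C6, C6 to the methylene carbon C7, and C7 back to C1. On the right-hand side stand an open-chain diene and carbon dioxide, so the ring has to come apart at two places. Two ring bonds break: C7-C6 and C9-O4. C7-C1 rises to a double bond, C2-C9 rises to a double bond, O4-C6 rises to a double bond, and C1-C2 drops to a single bond. The carbonyl oxygen stays on C6, which leaves C6 and O4 as the carbon dioxide, and the propyl and methoxy groups stay on C1 and C2 of the diene.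

Three things are open. How high is the barrier? Where on the path does the transition state lie? Do the two breaking bonds change together or one after the other?

What follows is electronic energy at B3LYP-D3(BJ)/def2-SVP in the gas phase wherever nothing else is named, with each barrier counted from the minimum at the reactant end of the path. By bond order is meant the Wiberg bond order in the IAO basis, by charge the IAO charge.

The two bonds to watch are the ring bonds that break, C9-O4 on the oxygen side and C7-C6 on the carbonyl side. On the climb, at 27% of the stretch of the path in which the bonds change the electronic energy at B3LYP-D3(BJ)/def2-SVP in the gas phase is 30.4 kcal/mol above the minimum at the reactant end of the path, with C7-C6 at 1.57 Å (bond order 0.88), C9-O4 at 1.93 Å (0.60).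

Next comes the top of the profile. For this saddle point the calculation has a barrier of 36.2 kcal/mol in electronic energy above the minimum at the reactant end of the path at B3LYP-D3(BJ)/def2-SVP in the gas phase. Right beside it stands a barrier of 42.4 kcal/mol in electronic energy above the minimum at the reactant end of the path at ωB97M-V/def2-TZVP//B3LYP-D3(BJ)/def2-SVP in the gas phase.

And its place on the path? The transition state lies at 48% of the stretch of the path in which the bonds change, and judged by how far the bond changes have come, the transition state is central. What do the two ring bonds look like at the top? There, at 48% of the stretch of the path in which the bonds change the electronic energy at B3LYP-D3(BJ)/def2-SVP in the gas phase is 36.2 kcal/mol above the minimum at the reactant end of the path, with C7-C6 at 1.70 Å (bond order 0.70), C9-O4 at 2.18 Å (0.29). C9-O4 is further along than C7-C6 at the transition state.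

Do the two breaking bonds change together or one after the other? Along the path the bonds change in one stage, and along the path C7-C6 lags behind C9-O4. In the calculation, C9-O4 is half changed at 37% of the stretch of the path in which the bonds change, and C7-C6 is half changed at 62% of that stretch.

Past the top, look at the same pair of bonds once more: at 74% of the stretch of the path in which the bonds change the electronic energy at B3LYP-D3(BJ)/def2-SVP in the gas phase is 27.2 kcal/mol above the minimum at the reactant end of the path, with C7-C6 at 2.00 Å (bond order 0.32), C9-O4 at 2.40 Å (0.06). At 74% of that stretch the path is not yet at its end: the energy there lies 32.3 kcal/mol above the minimum at the product end of the path. The calculation gives a reaction energy of -5.1 kcal/mol in electronic energy between the minima at the two ends of the path at B3LYP-D3(BJ)/def2-SVP in the gas phase.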